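We draw `Cl[c:6]1o[cH:1][cH:4][cH:3]1` on the left of the board: chlorine sits on C6, next to the ring oxygen, and hydrogen sits on C1, on the other side of that oxygen. On the right we put the aldehyde `CC(=O)OC[CH:8]=[O:2]` and, beneath it, `COC(OC)[CH:8]=[O:2]`, each with its carbonyl carbon C8 and its oxygen O2. Two bonds form, C6-C8 and C1-O2, and the whole step reads `Cl[c:6]1o[cH:1][cH:4][cH:3]1.CC(=O)OC[CH:8]=[O:2]>>CC(=O)OC[C@@H:8]1[C@:6]2(Cl)O[C@@H:1]([CH:4]=[CH:3]2)[O:2]1`. At the transition state the reacting atoms form a ring of six atoms, exo in both members.

The one change is the group on C8, an atom that gains a bond. In the acetoxymethyl member, a methylene stands between C8 and the ester oxygen. In the dimethoxymethyl member, the carbon attached to C8 carries two methoxy oxygens.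

What might that do? The forecaster reasoned that the two methoxy oxygens would draw electron density inductively and make C8 more electrophilic. It mistakenly took the ester oxygen to act from farther away, though that oxygen sits on the carbon attached to C8 just as the methoxy oxygens do, and expected it to be less effective. It judged that the branching beside C8 would count against the dimethoxymethyl member, but it reasoned that the pull of the two oxygens would outweigh this. The forecaster expected the dimethoxymethyl member to have the lower barrier. It thought both effects inductive and remote, and it expected this to keep the gap between the barriers limited.

Unless the sentence names something else, read every energy as electronic energy at ωB97M-V/def2-TZVP on geometries from B3LYP-D3(BJ)/def2-SVP in the gas phase and every barrier as measured from the separated molecules. Taking the direction of the effect, the blind forecast that the dimethoxymethyl member would have the lower barrier holds: the barrier in electronic energy above the separated molecules at ωB97M-V/def2-TZVP//B3LYP-D3(BJ)/def2-SVP in the gas phase for the dimethoxymethyl member, 22.1 kcal/mol, is lower than that for the acetoxymethyl member, 25.0 kcal/mol. The blind forecast of 1.5 kcal/mol for the gap by which the dimethoxymethyl member would lie below the other, both barriers taken in electronic energy above the separated molecules at ωB97M-V/def2-TZVP//B3LYP-D3(BJ)/def2-SVP in the gas phase, came out 1.4 kcal/mol too small, which counts as a hit. Going from one member to the other, the barrier in electronic energy above the separated molecules at ωB97M-V/def2-TZVP//B3LYP-D3(BJ)/def2-SVP in the gas phase of the dimethoxymethyl member lies 2.9 kcal/mol below that of the acetoxymethyl member.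

Now we turn to the transition states. The group sits on C8, and the bonds to ask about are C6-C8 and then C1-O2. The bond orders are of Wiberg's kind, in the IAO basis, at B3LYP-D3(BJ)/def2-SVP. For these two bonds, the two members are about the same in the C6-C8 distance, the C1-O2 distance, the share of its change in bond order that C6-C8 has made and the share of its change in bond order that C1-O2 has made, all at the transition state. Along the path, the transition state is central in both members.

Across the furan ring, C3-C4 rises to a double bond, C6-C3 and C4-C1 drop to single bonds, and C8-O2 drops to a single bond. The products are `CC(=O)OC[C@H]1O[C@@H]2C=C[C@@]1(Cl)O2` and `COC(OC)[C@H]1O[C@@H]2C=C[C@@]1(Cl)O2`, and for this end of the path, the reaction energy in electronic energy between the separate, relaxed molecules of the two sides at ωB97M-V/def2-TZVP//B3LYP-D3(BJ)/def2-SVP in the gas phase for the dimethoxymethyl member, -3.8 kcal/mol, is lower than that for the acetoxymethyl member, -1.5 kcal/mol.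

To close, we write up the second pair of barriers, where the barrier in electronic energy above the separated molecules at B3LYP-D3(BJ)/def2-SVP in the gas phase for the acetoxymethyl member, 22.7 kcal/mol, is higher than that for the dimethoxymethyl member, 19.9 kcal/mol.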